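How far have the two new bonds come at the saddle point of this step, and how high does that saddle point lie? The step is `[CH:3]#[N+:4][S-:1].c1coc([CH:7]=[O:2])n1>>c1coc([C@@H:7]2[S:1][N:4]=[CH:3][O:2]2)n1`. The step drawn here, read from left to right, is a 1,3-dipolar cycloaddition of a nitrile sulfide to a carbonyl group. Partner A is `[CH:3]#[N+:4][S-:1]`, which bears S1, C3 and N4, and partner B is `[O:2]=[CH:7]c1ncco1`, which bears O2 and C7.

Start with the structures. In partner A, C3 bears one hydrogen and a triple bond to N4, which carries the formal positive charge; N4 is joined to S1, which carries the formal negative charge. In partner B, the carbonyl group made of C7 and O2 stands on the ring carbon between the oxygen and the nitrogen of a five-membered ring, and C7 bears one hydrogen. Two bonds form: C3-O2 and S1-C7. O2-C7 drops to a single bond, and C3-N4 is drawn as a double bond in the product. The product contains a second five-membered ring.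

This leaves three questions. How far has each bond travelled at the transition state? Which partner gives up electrons? What does the climb cost?

By bond order is meant the Wiberg bond order in the IAO basis, by charge the IAO charge, at B3LYP-D3(BJ)/def2-SVP. The optimised saddle point has 1.93 Å for C3-O2 and 2.68 Å for S1-C7 at the transition state. The product has C3-O2 at 1.36 Å at the product end of the path and S1-C7 at 1.89 Å. Turning to the saddle point again, the new bonds show C3-O2 with a bond order of 0.33 at the transition state and S1-C7 with a bond order of 0.30. The two old multiple bonds show C3-N4 with a bond order of 2.28 and O2-C7 with a bond order of 1.54. C3-O2 has made 30% of its change in bond order, and S1-C7 has made 32% of its change in bond order. S1-C7 and C3-O2 are about equally far along at the transition state, with a synchronicity of 0.96 at the transition state. The saddle point is early, and the path runs in one stage.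

Now the electrons. Partner A has given up 0.12 e of charge at the transition state, and partner B has taken up 0.12 e of charge at the transition state. At the sulfur end of partner A, the calculation has -0.13 e on S1 at the reactant end of the path and 0.00 e on S1 at the transition state. Across from it in partner B stand 0.24 e on C7 at the reactant end of the path and 0.16 e on C7 at the transition state.

How high is the saddle point? Unless something else is named, an energy here is an electronic energy at ωB97M-V/def2-TZVP on geometries from B3LYP-D3(BJ)/def2-SVP in the gas phase, and a barrier is counted from the complex of the two partners. The calculation gives a 12.1 kcal/mol barrier in electronic energy above the complex of the two partners at ωB97M-V/def2-TZVP//B3LYP-D3(BJ)/def2-SVP in the gas phase.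

What does it cost to bend each partner into its shape at the saddle point? The electronic distortion energy of partner A at B3LYP-D3(BJ)/def2-SVP in the gas phase, 16.7 kcal/mol, is larger than that of partner B, 3.8 kcal/mol. Opposite these costs stands an electronic interaction energy of -19.1 kcal/mol between the two distorted partners at the transition state at B3LYP-D3(BJ)/def2-SVP in the gas phase.

Where does the step end? The path closes the new ring with a reaction energy in electronic energy between the minima at the two ends of the path at ωB97M-V/def2-TZVP//B3LYP-D3(BJ)/def2-SVP in the gas phase that comes to -34.3 kcal/mol.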